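On the reacting atoms of the step `N/[C:2](=[N:9]/O)[C:4](=[O:8])[NH:7]O>>N[C:2]([N:9](O)[NH:7]O)=[C:4]=[O:8]` sit an amino group at C2, a hydroxyl group at N9, the oxygen O8 at C4, and a hydrogen and a hydroxyl group at N7. A nitrogen-nitrogen bond forms, a carbon-nitrogen bond breaks, a carbon-carbon single bond becomes a double bond and a carbon-nitrogen double bond becomes a single bond: this step and the other members of its class, steps that start from one molecule, taken from a public data set and computed anew, share this pattern of bonds. In the steps of one class the same bonds change and the same ones share an atom; the members have at most 9 non-hydrogen atoms. The reactant `N/[C:2](=[N:9]/O)[C:4](=[O:8])[NH:7]O` is an open chain that pairs an amidoxime end with a hydroxamic acid end, joined by the C2-C4 single bond. C2 is double-bonded to N9, and C4 is bonded to N7 by a single bond and to O8 by a double bond. Between N9 and N7 the chain runs through those two carbons. In the step N7 passes from C4 to N9: the N7-C4 bond breaks and the N7-N9 bond forms. C4-C2 rises to a double bond, and C2-N9 drops to a single bond. At the saddle point four of the five labelled atoms form a ring, and the other labelled atom lies outside it. The product `N[C:2](=[C:4]=[O:8])[N:9](O)[NH:7]O` is a ketene, with C4 double-bonded to both C2 and O8. Its new nitrogen-nitrogen bond makes a hydrazine unit with a hydroxyl group on each nitrogen, and N9 now bears C2, N7 and its hydroxyl group. Barriers from the minimum at the reactant end of the path, in electronic energy, in the gas phase, on geometries optimised at B3LYP-D3(BJ)/def2-SVP. At B3LYP/def2-SVP this step's barrier is 83.2 kcal/mol, at B3LYP-D3(BJ)/def2-SVP 83.0 kcal/mol: a move by -0.2 kcal/mol. The class's own record, 67 steps computed alike: a median move of -0.4 kcal/mol, eight of ten from -1.0 kcal/mol to 0.0 kcal/mol: this step lies inside that span. The class's median move is small, -0.4 kcal/mol, so it is the allowance that counts; for a next step computed alike expect the barrier at B3LYP-D3(BJ)/def2-SVP within 0.6 kcal/mol of its barrier at B3LYP/def2-SVP plus the class's median: eight of ten or more of the counted steps lay inside. This step's own two misses: 0.2 kcal/mol with nothing added, 0.2 kcal/mol with the median added (82.8 kcal/mol against 83.0 kcal/mol); the second is within the allowance. This step is itself among the 67 steps counted.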